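Question: for the addition of `[H][H]` to `CC(C)(O)C(C)(C)[C-]=[NH2+]`, say which bonds change, what the transition state looks like, and how high the barrier is.

Begin with the structures as drawn. In `CC(C)(O)C(C)(C)[C-:9]=[NH2+:4]`, C9 carries a formal negative charge and is drawn with a double bond to N4, a nitrogen with two hydrogens and a formal positive charge. The only other neighbour of C9 is a quaternary carbon with two methyl groups, and that carbon is bonded in turn to a carbon holding two further methyl groups and a hydroxyl group. The partner is the hydrogen molecule, `[H][H]`. In the product, `CC(C)(O)C(C)(C)[CH2:9][NH2:4]`, both hydrogen atoms sit on C9, and neither C9 nor N4 has a formal charge. Three bonds therefore have to change: C9-Ha forms, C9-Hb forms, and Ha-Hb breaks. The carbon-nitrogen link C9-N4 drops to a single bond. The three reacting atoms C9, Ha and Hb make up a three-membered ring at the transition state.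

What would one expect without a calculation? The forecaster pictured the reactant as a singlet carbene with an amino substituent, whose formally empty orbital on C9 should be filled by donation from the nitrogen lone pair. The forecaster reasoned that this donation would weaken the ability of C9 to take up density from the hydrogen molecule, so that the molecule should have to come close and deform before the new bonds gain strength. On the barrier, the forecaster expected a cost typical of an alkyl amino carbene reacting with dihydrogen. The forecaster thought that the groups on the neighbouring quaternary carbon would add slightly to that cost, and it thought the hydroxyl oxygen too remote to take part. For the geometry, it reasoned that the hydrogen molecule would sit unsymmetrically, with Ha the nearer atom to C9. The forecaster expected a stretched Ha-Hb bond beside a long, weak C9-Ha contact, and it concluded that the breaking bond would be further along than the forming C9-Ha.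

Now the saddle point itself. On the two carbon-hydrogen distances the calculation gives this comparison: C9-Hb at the transition state, 1.88 Å, is longer than C9-Ha, 1.24 Å. Between the two hydrogen atoms it finds Ha-Hb measuring 0.99 Å at the transition state. On the nearer carbon-hydrogen contact: the forecast of 1.55 Å for C9-Ha was 0.31 Å too long. On the hydrogen-hydrogen distance: the forecast of 0.95 Å for Ha-Hb was 0.04 Å too short, which counts as a hit.

How far has each bond come? A word on definitions: the bond orders are of Wiberg's kind, in the IAO basis and the charges are IAO charges, at B3LYP-D3(BJ)/def2-SVP on the data set's geometries. By that count Ha-Hb has made 64% of its change in bond order at the transition state, and C9-Ha has made 62% of its change in bond order. For the third bond, C9-Hb has made 48% of its change in bond order. On the breaking bond and the nearer forming bond: the blind forecast that Ha-Hb would be further along than C9-Ha at the transition state does not hold: at the transition state, Ha-Hb and C9-Ha are about equally far along. The calculation also gives a synchronicity of 0.91 at the transition state, and the transition state is central. The carbon-nitrogen link shows a bond order of 1.36 for C9-N4 at the transition state. Where does the charge sit on the two hydrogen atoms? The calculation places 0.14 e on Ha and -0.15 e on Hb.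

Only the energies remain. As a convention, what follows is electronic energy at B3LYP-D3/TZVP in the gas phase wherever nothing else is named, with each barrier counted from the separate reactants, each as the data set optimised it on its own. The energies are the RGD1 data set's own, at B3LYP-D3/TZVP; the set assigned the saddle point to this reaction with a trained classifier and reports no path followed from it at a DFT level; bond orders and charges are ours, at B3LYP-D3(BJ)/def2-SVP on the data set's geometries. The calculation gives a barrier in electronic energy at B3LYP-D3/TZVP in the gas phase (above the separate reactants, each as the data set optimised it on its own) that comes to 22.3 kcal/mol. On the barrier height: the blind forecast of 24.0 kcal/mol for the barrier in electronic energy at B3LYP-D3/TZVP in the gas phase (above the separate reactants, each as the data set optimised it on its own) was 1.7 kcal/mol too high, which counts as a hit. Comparing the two sides, the calculation gives a reaction energy of -57.8 kcal/mol in electronic energy at B3LYP-D3/TZVP in the gas phase (between the molecules of the two sides, each as the data set optimised it on its own). For the way back it gives an 80.1 kcal/mol reverse barrier in electronic energy at B3LYP-D3/TZVP in the gas phase (above the product as the data set optimised it on its own).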